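`C=[C:6]([C:1](C)=O)[C:4](O)=[C:2](C)C`

Let us start with the ring in which the bonds change: C1, C2, C4 and C6, four atoms that close up at the saddle point. We draw the starting material, `C=[C:6]([C:1](C)=O)[C:4](O)=[C:2](C)C`, and read it slowly. C6 carries a terminal methylene group, the acetyl carbon C1, and C4. C4 bears the hydroxyl group and is drawn with a double bond to C2, which holds two methyl groups. The product is `C=[C:6]=[C:4](O)[C:2](C)(C)[C:1](C)=O`. What has to happen between the two drawings? The acetyl group leaves C6 and arrives at C2. C1-C6 breaks. C1-C2 forms. C4-C2 drops to a single bond, and C4-C6 rises to a double bond, so C6 ends up with two double bonds, one on either side, while C2 becomes a carbon with four carbon neighbours. The acetyl carbon travels across C4, from one end of a chain of three carbons to the other.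

Now we need energies, and we fix our convention before writing any: barriers are counted from the minimum at the reactant end of the path; unless something else is named they are given in electronic energy, in the gas phase, at B3LYP-D3(BJ)/def2-SVP. The saddle point and the minima on both sides were optimised at that level; the other two levels on our board are single points on those structures.

Here are the questions we leave open for a moment. How high is the climb for such a shift of an acetyl group? And what happens to the number when the level is exchanged?

We take the shifts ahead of the barriers, beginning with the level whose name stands closest to the geometry's own. In the calculation, going from B3LYP-D3(BJ)/def2-SVP to B3LYP/def2-SVP//B3LYP-D3(BJ)/def2-SVP, in electronic energy in the gas phase, raises the barrier, counted from the minimum at the reactant end of the path, by 1.5 kcal/mol. Then the third level, where both parts of the name are different: going from B3LYP-D3(BJ)/def2-SVP to M06-2X/def2-TZVP//B3LYP-D3(BJ)/def2-SVP, in electronic energy in the gas phase, moves the barrier, counted from the minimum at the reactant end of the path, by 0.1 kcal/mol, which counts as about the same.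

With the shifts on the board we write the barriers beneath them, in the same order of levels. For this migration of C1 from C6 to C2, the barrier in electronic energy above the minimum at the reactant end of the path in the gas phase, always with the saddle point and the minima on both sides as optimised at B3LYP-D3(BJ)/def2-SVP, comes to 69.4 kcal/mol at B3LYP-D3(BJ)/def2-SVP, 70.9 kcal/mol at B3LYP/def2-SVP and 69.3 kcal/mol at M06-2X/def2-TZVP.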